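Begin with what you can read off the two molecules as drawn, the nitrile oxide `Br[C:3]#[N+:6][O-:1]` and the alkene `CC(C)[C:7](C)=[CH2:8]`. What sits on the nitrile oxide? Bromine sits on C3, C3 is bonded to N6, and O1 hangs on N6 at the other end of the chain. And on the alkene? C7 carries a methyl group and an isopropyl group, while C8 is a plain methylene end. The two ends of the chain, C3 and O1, must each find a partner among C7 and C8, and the product is a ring of five atoms. You can see at once that there is a fork: each end of the chain can go to either end of the double bond.

Here is one branch, the substituted carbon at oxygen path: `Br[C:3]#[N+:6][O-:1].CC(C)[C:7](C)=[CH2:8]>>CC(C)[C@:7]1(C)[O:1][N:6]=[C:3](Br)[CH2:8]1`. In it C3-C8 forms and O1-C7 forms, and C7 ends up bonded to oxygen. Here is the other branch, the substituted carbon at carbon path: `Br[C:3]#[N+:6][O-:1].CC(C)[C:7](C)=[CH2:8]>>CC(C)[C@@:7]1(C)[C:3](Br)=[N:6][O:1][CH2:8]1`. There C3-C7 forms and O1-C8 forms, and C7 ends up bonded to the carbon that bears the bromine. You have the same two molecules and the same ring size, with the atoms arranged differently around the ring.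

What can you say from the structures alone? Take the forecast made before any calculation. The forecaster reasoned that the bromine-bearing C3 would sit badly on a carbon that already holds a methyl and an isopropyl group. The small oxygen end should tolerate C7 more readily, and C3 should then reach the open methylene C8 freely. The forecaster thought that the alkene would be electron rich through its two alkyl groups. Its frontier orbital should have the larger coefficient on C8, and the electrophilic C3 should prefer to bond there. The forecaster expected that the substituted carbon at oxygen path would have the lower barrier. The forecaster judged that the penalty for placing the bromine-bearing carbon on C7 would set the size of the gap.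

Unless something else is named, barriers are counted from the separated molecules and given in electronic energy, in the gas phase, at ωB97M-V/def2-TZVP//B3LYP-D3(BJ)/def2-SVP. The blind forecast that the substituted carbon at oxygen path would have the lower barrier holds: the barrier in electronic energy above the separated molecules at ωB97M-V/def2-TZVP//B3LYP-D3(BJ)/def2-SVP in the gas phase on the substituted carbon at oxygen path, 8.7 kcal/mol, is lower than that on the substituted carbon at carbon path, 11.9 kcal/mol. Now the size of the gap. The blind forecast of 5.0 kcal/mol for the gap by which the substituted carbon at oxygen path would lie below the other, both barriers taken in electronic energy above the separated molecules at ωB97M-V/def2-TZVP//B3LYP-D3(BJ)/def2-SVP in the gas phase, came out 1.8 kcal/mol too large, which counts as a hit.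

Next, follow each branch to its saddle point, where the reacting atoms form a ring of five atoms. Bond orders are Wiberg bond orders in the IAO basis, at B3LYP-D3(BJ)/def2-SVP. Take the branch that joins O1 to C7. Its optimised structure shows C3-C8 at 2.29 Å and O1-C7 at 2.54 Å at the transition state of the substituted carbon at oxygen path. How far have these two bonds come? C3-C8 has made 24% of its change in bond order, and O1-C7 has made 16% of its change in bond order.

Now take the branch that joins C3 to C7. Here the optimised structure has C3-C7 at 2.30 Å and O1-C8 at 2.36 Å at the transition state of the substituted carbon at carbon path. And the progress of these two bonds? C3-C7 has made 26% of its change in bond order, and O1-C8 has made 23% of its change in bond order.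

What does the calculation make of the fork? The substituted carbon at oxygen path is favoured over the substituted carbon at carbon path, of the paths computed, and the barrier in electronic energy above the separated molecules at ωB97M-V/def2-TZVP//B3LYP-D3(BJ)/def2-SVP in the gas phase of the substituted carbon at carbon path lies 3.2 kcal/mol above that of the substituted carbon at oxygen path. Where do the saddle points stand along their paths? The transition state is early in both paths. And the ring products themselves, how do they compare? The reaction energy in electronic energy between the separate, relaxed molecules of the two sides at ωB97M-V/def2-TZVP//B3LYP-D3(BJ)/def2-SVP in the gas phase on the substituted carbon at carbon path, -57.5 kcal/mol, is higher than that on the substituted carbon at oxygen path, -61.8 kcal/mol. Last, the barrier in electronic energy above the separated molecules at B3LYP-D3(BJ)/def2-SVP in the gas phase on the substituted carbon at oxygen path, 3.6 kcal/mol, is lower than that on the substituted carbon at carbon path, 6.6 kcal/mol.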